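The question: for the reaction `C=C[C:7]#[N+:3][O-:1].C/[CH:2]=[N:5]/c1ccc(F)cc1>>C=C[C:7]1=[N:3][O:1][C@H:2](C)[N:5]1c1ccc(F)cc1`, which bonds change between which atoms, and what barrier does the calculation give for the step?

In the nitrile oxide `C=C[C:7]#[N+:3][O-:1]`, C7 carries a vinyl group and is triply bonded to N3. N3 bears a formal positive charge and is joined to O1, which bears a formal negative charge. In the imine `C/[CH:2]=[N:5]/c1ccc(F)cc1`, C2 and N5 are joined by a double bond. C2 carries a methyl group and one hydrogen, and N5 carries a benzene ring with a fluorine para to the nitrogen. As drawn, from left to right, this step is a 1,3-dipolar cycloaddition of a nitrile oxide to an imine.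

C7 and O1 are the two ends of the chain C7, N3, O1, and C2 and N5 are the two atoms of the imine double bond. Two bonds form: C7-N5 joins the nitrile oxide carbon to the imine nitrogen, and O1-C2 joins the oxygen to the imine carbon. C7-N3 drops to a double bond, and N5-C2 drops to a single bond. The vinyl group, the methyl group and the fluorinated ring stand outside the list of changing bonds. At the saddle point the reacting atoms form a ring of five atoms.

New in the product `C=C[C:7]1=[N:3][O:1][C@H:2](C)[N:5]1c1ccc(F)cc1` is the ring closed by these two bonds. N5 now bears C2, C7 and the fluorinated ring, and C2 is a stereocentre bearing the methyl group, hydrogen, O1 and N5. The formal charges on N3 and O1 are gone.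

Electronic energies in the gas phase, barriers from the separated molecules; both levels on geometries from B3LYP-D3(BJ)/def2-SVP. At M06-2X/def2-TZVP this step's barrier is 10.8 kcal/mol, at ωB97M-V/def2-TZVP 7.8 kcal/mol: a move by -3.0 kcal/mol. Eight of ten of the 57 steps of its class computed alike show a move between -3.3 kcal/mol and -1.6 kcal/mol, with a median of -2.5 kcal/mol: this step lies inside that span. Add the class's median to a barrier at M06-2X/def2-TZVP: in eight of ten or more of these steps the sum lay within 0.9 kcal/mol of the barrier at ωB97M-V/def2-TZVP; on a next step of the class allow for as much. This step's own sum, 8.3 kcal/mol, misses its barrier at ωB97M-V/def2-TZVP by 0.5 kcal/mol: within the allowance; with nothing added the two barriers lie 3.0 kcal/mol apart; this step is itself among the 57 steps counted.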